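`C1C[C:7](=[O+:3][O-:5])C1.CC(C)C[NH2:4]`

On the left of the drawing, C7 stands in a cyclobutane ring and N4 carries an isobutyl group: `C1C[C:7](=[O+:3][O-:5])C1.CC(C)C[NH2:4]>>CC(C)C[NH:4][C:7]1([O:3][OH:5])CCC1`. The step drawn here, read from left to right, is an addition of an N-H bond across a carbonyl oxide. The carbonyl oxide is `C1C[C:7](=[O+:3][O-:5])C1`. Its C7 is doubly bonded to O3, which bears a formal positive charge, and the terminal oxygen O5 bears a formal negative charge. The ring counts four carbon atoms, and C7 is one of them. The second molecule on the left is `CC(C)C[NH2:4]`, a primary amine whose nitrogen N4 holds two hydrogens, H4 among them. On the right stands one neutral molecule, `CC(C)C[NH:4][C:7]1([O:3][OH:5])CCC1`. Two bonds are new on this side: C7-N4 forms between the amine nitrogen and the ring carbon, and O5-H4 forms at the terminal oxygen. One bond is gone: N4-H4 breaks, and N4 is now the nitrogen of a secondary amine, with one hydrogen left on it. C7-O3 drops to a single bond. The ring carbon C7 now has four single bonds and bears both a nitrogen and an oxygen. O3, O5 and H4 make up a hydroperoxide group on that carbon, and the formal charges drawn on O3 and O5 are absent from the product.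

In this class two molecules become one; for both reaction energies the reactant side's energy is taken off the product side's: a difference between the separate, relaxed molecules of the two sides; the geometries, the harmonic frequencies and the energies all come from one level, B3LYP-D3(BJ)/def2-SVP in the gas phase; each species counts as an ideal gas at 1 atm, 298.15 K; what is called the entropy term is minus the temperature times the change of entropy: plus where entropy is lost, minus where it is gained. This step's reaction energy is -51.5 kcal/mol in electronic energy and -35.2 kcal/mol in free energy: a correction of +16.3 kcal/mol. The entropy term alone comes to +13.4 kcal/mol: the product is one molecule where two moved and turned freely, and that motion is now vibration; zero-point energy and thermal enthalpy make up the other +2.9 kcal/mol of the correction. Leaving the class aside and counting all 30,148 computed steps in which two molecules become one, none larger than 28 non-hydrogen atoms, the median of the corrections is +18.1 kcal/mol and four in five fall between +16.0 kcal/mol and +19.8 kcal/mol; a step of an unknown class can go by the rule by the count of molecules: add 18.1 kcal/mol to its electronic reaction energy, with a margin of 2.1 kcal/mol. The margin is too narrow for some kinds of joining, though, whose correction is only about 15 kcal/mol. +15.8 kcal/mol is the median correction of 41 counted steps of this one class; four in five of them lie from +13.9 kcal/mol to +17.2 kcal/mol; this step lies inside that range. For a further step of the class: add 15.8 kcal/mol to its electronic reaction energy to obtain the one in free energy; margin 1.9 kcal/mol, and at least four in five of the counted corrections lie that near the median; both margins are on the correction between the two kinds of energy, neither on the level's own error. Here the rule by the count of molecules yields -33.4 kcal/mol and the calculation -35.2 kcal/mol: a gap of 1.8 kcal/mol, inside that rule's margin of 2.1 kcal/mol. The class's rule yields -51.5 kcal/mol plus 15.8 kcal/mol, that is -35.7 kcal/mol, and leaves 0.5 kcal/mol to the computed -35.2 kcal/mol: inside the class's margin of 1.9 kcal/mol; the nearer estimate is the class's.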